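Which bonds have to be made in `[CH:5]#[N+:7][S-:9].C[C:2]#[CH:4]>>C[c:2]1[cH:5][n:7][s:9][cH:4]1`? Two of them: C5-C2 and S9-C4. The step drawn here, read from left to right, is a 1,3-dipolar cycloaddition of a nitrile sulfide to an alkyne. And what has to be broken? No bond breaks outright: C5-N7 and C2-C4, both drawn as triple bonds on the left, remain as bonds of the product's ring. Now take the molecules one at a time. The nitrile sulfide, `[CH:5]#[N+:7][S-:9]`, is a chain of three heavy atoms. C5 carries one hydrogen and a triple bond to N7. N7 carries a formal positive charge and a single bond to S9, and S9 carries a formal negative charge and has no other neighbour. Where do the new bonds go on this chain? They go to its two ends, C5 and S9, while N7 in the middle gains no new neighbour. The alkyne, `C[C:2]#[CH:4]`, is propyne: C2 bears the methyl group, C4 bears the terminal hydrogen, and a triple bond joins the two. You can count five atoms taking part, three from the nitrile sulfide and two from the alkyne. Which alkyne carbon goes to which end of the chain? As drawn, the methyl-bearing C2 joins C5, and the hydrogen-bearing C4 joins S9. And what comes out? The product, `C[c:2]1[cH:5][n:7][s:9][cH:4]1`, is a neutral five-membered ring of C2, C5, N7, S9 and C4, with no formal charges left; C2 bears the methyl group, while C5 and C4 each bear one hydrogen. Barriers from the separated molecules, in electronic energy, in the gas phase, on geometries optimised at B3LYP-D3(BJ)/def2-SVP. -5.1 kcal/mol: by so much this step's barrier moves from B3LYP/def2-SVP, 13.4 kcal/mol, to B3LYP-D3(BJ)/def2-SVP, 8.3 kcal/mol. Among the 298 steps of its class computed alike the median move is -8.1 kcal/mol; between -10.0 kcal/mol and -6.1 kcal/mol lie eight of ten: this step lies over the upper end of that span. In eight of ten or more of these steps the class's median, added to the barrier at B3LYP/def2-SVP, gave the barrier at B3LYP-D3(BJ)/def2-SVP to within 2.0 kcal/mol: on a next step of the class computed alike allow for that much. For this step the sum did not come within the allowance: 5.3 kcal/mol, 3.0 kcal/mol from its barrier at B3LYP-D3(BJ)/def2-SVP.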